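The bonds to be made and broken are read from the labelled reaction `Fc1ccccc1[C:3]#[N+:5][CH2-:2].CC[C:1](C(F)(F)F)=[O:9]>>CC[C@:1]1(C(F)(F)F)[C:3](c2ccccc2F)=[N:5][CH2:2][O:9]1`. As drawn, from left to right, this step is a 1,3-dipolar cycloaddition of a nitrile ylide to a carbonyl group. Two bonds form. C3-C1 forms between the aryl-bearing end of the ylide and the carbonyl carbon, and C2-O9 forms between the methylene end of the ylide and the carbonyl oxygen. No bond is lost outright. C1-O9 drops to a single bond, and the triple bond between carbon and nitrogen in the ylide is drawn as a double bond on the product side.

The left side holds two molecules. The nitrile ylide `[CH2-:2][N+:5]#[C:3]c1ccccc1F` is a chain of the three atoms C3, N5 and C2. C3 carries a phenyl ring with a fluorine on the ring carbon adjacent to the point of attachment. N5 bears a formal positive charge, and C2, a methylene carbon, bears a formal negative charge. The second molecule, `CC[C:1](=[O:9])C(F)(F)F`, is a ketone: its carbonyl carbon C1 carries an ethyl group and a trifluoromethyl group, and O9 is the carbonyl oxygen.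

The right side holds the single molecule `CC[C@@:1]1(C(F)(F)F)[O:9][CH2:2][N:5]=[C:3]1c1ccccc1F`. It contains a five-membered ring of C1, C3, N5, C2 and O9, with one oxygen and one nitrogen among the ring atoms. The formal charges of the ylide are absent from it, and C2 is a ring methylene between N5 and O9. C1 carries four different groups: O9, C3, the ethyl group and the trifluoromethyl group. The product is drawn with one configuration at this stereocentre.

All energies are electronic energies in the gas phase; the two levels differ in how the energy is computed, not in the structures: the geometries are those of B3LYP-D3(BJ)/def2-SVP; each reaction energy is taken between the separate, relaxed molecules of the two sides. This step's reaction energy reads -60.8 kcal/mol at M06-2X/def2-TZVP and -63.0 kcal/mol at ωB97M-V/def2-TZVP: a shift of -2.2 kcal/mol. Among the 66 steps counted for this class, shifts run from -2.2 kcal/mol to -1.0 kcal/mol in eight cases of ten, with a median of -1.6 kcal/mol; this step, one of those counted, lies at the lower end of that span. On a further step of the class, the reaction energy at ωB97M-V/def2-TZVP is estimated as the one at M06-2X/def2-TZVP less 1.6 kcal/mol, usually to within 0.6 kcal/mol (how far that span reaches from its median); what the margin covers is the shift's spread among the counted steps, not the error of either level. For this step the rule yields -60.8 kcal/mol less 1.6 kcal/mol, that is -62.4 kcal/mol, where ωB97M-V/def2-TZVP gives -63.0 kcal/mol, a gap of 0.6 kcal/mol, inside the margin; taken over unchanged, the value at M06-2X/def2-TZVP would lie 2.2 kcal/mol from the one at ωB97M-V/def2-TZVP.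

How often such an estimate holds was counted on some computed cases of the class; for further cases it may hold less often.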